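`Cl[B:7](Cl)[CH2:1]/[CH:3]=[CH:9]/c1ccoc1>>Cl[B:7](Cl)[C@H:9](c1ccoc1)[CH:3]=[CH2:1]`

`C[Si](C)(C)/[CH:9]=[CH:3]/[CH2:1][B:7](Cl)Cl>>C[Si](C)(C)[C@H:9]([CH:3]=[CH2:1])[B:7](Cl)Cl`

Taken from left to right as drawn, the one reaction is a 1,3-borotropic shift of an allylboron compound and so is the other.

One group is the single change between the two structures: the 3-furyl member has a 3-furyl group on C9, bonded through a ring carbon of the furan, and the trimethylsilyl member has a trimethylsilyl group on C9, bonded through its silicon. The rest of the drawing is the same for both. Left-hand side: an allylboron compound, with B7 and its two chlorines on the methylene carbon C1, then C3, then C9 at the other end of the three-carbon chain, C3 and C9 sharing the double bond. Right-hand side: B7 sits on C9, and C1 is a terminal methylene. Bond changes, same in both: the new bond is B7-C9, and B7-C1 is lost. C1-C3 rises to a double bond, and C3-C9 drops to a single bond. Note for later on the changed group: it stands directly on C9, an atom whose bonds change, on both sides. On the left-hand side, that puts it next to C3 and two carbons away from C1, the carbon that holds B7. On the right-hand side, it shares C9 with B7.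

Neither the level nor the medium changes: each number is a reaction energy at B3LYP-D3(BJ)/def2-SVP in the gas phase; reaction energies are ranked with their signs, the more negative being the lower, and not ranked at 1.0 kcal/mol or less apart; the same structures, optimised at B3LYP-D3(BJ)/def2-SVP, are used for both kinds of energy, and the harmonic frequencies come from that level; one definition serves both members: right-hand side less left-hand side, taken between the reactant and the product, each at its lowest located minimum; each free energy is that of ideal gases at 1 atm and 298.15 K.

Taken in electronic energy, the reaction energy is 6.9 kcal/mol in the 3-furyl member's case and -5.6 kcal/mol in the trimethylsilyl member's; the two differ by 12.5 kcal/mol, with the trimethylsilyl member the lower.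

The 3-furyl member has a reaction energy of 6.7 kcal/mol in free energy, the trimethylsilyl member one of -3.7 kcal/mol, so that the trimethylsilyl member lies 10.4 kcal/mol lower.

Run the trimethylsilyl member's reaction forwards and the 3-furyl member's backwards, on paper: the energy of that exchange is the trimethylsilyl member's reaction energy less the 3-furyl member's.

The step from electronic energy to free energy changes the reaction energy of the 3-furyl member by -0.2 kcal/mol and that of the trimethylsilyl member by +1.9 kcal/mol; with its sign, the difference is -12.5 kcal/mol before and -10.4 kcal/mol after the change, 2.1 kcal/mol apart.

From 89 reactions of this class 88 pairs were formed and counted: a pair's difference changes by a median of 1.5 kcal/mol, against 0.7 kcal/mol for a reaction energy alone, both as sizes; in eight pairs out of ten the change is 2.0 kcal/mol or less; of 69 pairs with a lower member in electronic energy, that member is still the lower in free energy in 63, the other one in none, and the call is too close in 6; that count includes this pair.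

In the case of one more pair from this class, estimate the difference in free energy by the one in electronic energy; eight times out of ten the two lie within 2.0 kcal/mol; the ranking is kept in 63 of 69 ranked pairs; single reaction energies are shifted no more than differences in this class: 0.7 kcal/mol against 1.5 kcal/mol in the median; the 2.0 kcal/mol reflects how the differences scatter, not how accurate the harmonic treatment is.

Carried over unchanged, this pair's difference would be off by 2.1 kcal/mol, outside the 2.0 kcal/mol allowed; the trimethylsilyl member stays the lower member, in electronic energy and in free energy.

How often such an estimate holds was counted on some computed cases of the class; for further cases it may hold less often.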